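The forecaster looked at `O=[C:4]1[CH:2]=[C:7](Oc2ccccc2)[C@H:6]1F>>O=[C:4]=[CH:2]/[C:7](Oc1ccccc1)=[CH:6]/F` and thought of a thermal opening of the small ring. The step drawn here, read from left to right, is an electrocyclic ring opening of a cyclobutenone to a vinylketene.

Reading the drawing first. The reactant has a four-membered ring. Going round it, the atoms are C4, C2, C7 and C6. C4 carries the carbonyl oxygen, C6 carries the fluorine and one hydrogen, and C7 carries the phenoxy group. C2 and C7 share the ring double bond. C4-C6 breaks, C4-C2 rises to a double bond, C7-C6 rises to a double bond, and C2-C7 drops to a single bond.

The forecaster reasoned that two substituents would decide the barrier. It reasoned that the fluorine on C6 would rotate outward during the opening, away from the forming ketene fragment. To the forecaster, that outward turn would lower the barrier relative to the unsubstituted ring. The phenoxy group on C7 should stabilise the closed form somewhat. That group should also delocalise into the developing diene-like system of the transition state. The forecaster judged its net effect to be small and slightly retarding. Combining the two, the forecaster expected a barrier under that of the bare cyclobutenone, though by no dramatic amount. The forecaster expected C4-C6 to be clearly stretched at the transition state. The forecaster pictured a process close to thermoneutral, and it concluded that the transition state would be central.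

Now the calculation. Unless something else is named, an energy here is an electronic energy at PBE0-D3(BJ)/def2-TZVP on geometries from B3LYP-D3(BJ)/def2-SVP in the gas phase, and a barrier is counted from the reactant at its lowest located minimum.

Start with the height of the climb. The calculation gives a 23.1 kcal/mol barrier in electronic energy above the reactant at its lowest located minimum at PBE0-D3(BJ)/def2-TZVP//B3LYP-D3(BJ)/def2-SVP in the gas phase. The blind forecast of 25.0 kcal/mol for the barrier in electronic energy above the reactant at its lowest located minimum at PBE0-D3(BJ)/def2-TZVP//B3LYP-D3(BJ)/def2-SVP in the gas phase lies 1.9 kcal/mol over the calculated value and counts as a hit.

Next question: how far does the breaking bond stretch? The optimised structures have C4-C6 measuring 1.57 Å at the reactant end of the path and C4-C6 measuring 2.13 Å at the transition state. The forecast of 2.05 Å for C4-C6 is 0.08 Å shorter than the calculated value and counts as a hit.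

Now the charges and the bond orders. Charges are IAO charges and bond orders are Wiberg bond orders in the IAO basis, at B3LYP-D3(BJ)/def2-SVP. The carbonyl end of the breaking bond has a charge of 0.35 e on C4 at the reactant end of the path and a charge of 0.39 e on C4 at the transition state. The fluorine-bearing end has a charge of 0.12 e on C6 at the reactant end of the path and a charge of 0.03 e on C6 at the transition state.

How does the path run? Along the path the bonds change in one stage.

How far have the bonds come at the transition state? The three bonds that change order carry a C4-C2 bond order of 1.37 at the transition state, a C7-C6 bond order of 1.28 and a C2-C7 bond order of 1.29. The breaking bond shows a C4-C6 bond order of 0.38, and C4-C6 has made 59% of its change in bond order. On its position along the path, the blind forecast that the transition state would be central holds: the saddle point is central.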